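`C[c:8]1[cH:3][cH:2]c(=O)o[cH:6]1.CC(C)(C)[C:5]#[CH:7]>>CC(C)(C)[C:5]1=[CH:7][C@@H:2]2C(=O)O[C@H:6]1[C:8](C)=[CH:3]2`

`C[c:8]1[cH:3][cH:2]c(=O)o[cH:6]1.C1CC1[C:5]#[CH:7]>>C[C:8]1=[CH:3][C@@H:2]2C(=O)O[C@H:6]1[C:5](C1CC1)=[CH:7]2`

Taken from left to right as drawn, the one reaction is a Diels-Alder reaction of a 2-pyrone with an alkyne and so is the other.

Both reactions share one partner on the left-hand side, the pyrone with its methyl group on C8, and each alkyne carries its hydrogen on C7. In the tert-butyl member the second partner is the alkyne with a tert-butyl group on C5; in the cyclopropyl member it is the alkyne with a cyclopropyl group on C5. The right-hand side of each reaction is a single molecule: a ring of six carbon atoms, C2, C7, C5, C6, C8 and C3, spanned between C2 and C6 by a bridge of the carbonyl carbon and the ring oxygen. For both members, two new bonds stand on the right-hand side: C2-C7 forms and C6-C5 forms. As drawn, no connection between two atoms is gone. Elsewhere in the drawing, C2-C3 drops to a single bond, C8-C6 drops to a single bond and C3-C8 rises to a double bond, while the triple bond C7-C5 is a double bond on the right-hand side. The one group that is changed is the substituent on C5. On each side it sits directly on C5, an atom whose bonds change.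

Structures are not part of the comparison: reactants and products are those optimised at B3LYP-D3(BJ)/def2-SVP for both levels; the four reaction energies are electronic energies, computed for the gas phase; one definition serves both members: right-hand side less left-hand side, taken between the separate, relaxed molecules of the two sides; a difference of 1.0 kcal/mol or less is too close to call; above that, the lower reaction energy is the more negative or less positive one.

The reaction energies at B3LYP/def2-SVP are -28.8 kcal/mol (the tert-butyl member) and -29.9 kcal/mol (the cyclopropyl member); the difference comes to 1.1 kcal/mol, and the lower value belongs to the cyclopropyl member.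

At B3LYP-D3(BJ)/def2-SVP the reaction energy of the tert-butyl member is -39.0 kcal/mol and that of the cyclopropyl member -38.8 kcal/mol: a difference of 0.2 kcal/mol, too close to call.

Run the cyclopropyl member's reaction forwards and the tert-butyl member's backwards, on paper: the energy of that exchange is the cyclopropyl member's reaction energy less the tert-butyl member's.

The shifts from B3LYP/def2-SVP to B3LYP-D3(BJ)/def2-SVP are -10.2 kcal/mol (the tert-butyl member) and -8.9 kcal/mol (the cyclopropyl member); the difference between the two changes by 1.3 kcal/mol, from -1.1 kcal/mol to +0.2 kcal/mol.

The count for this class covers 533 pairs built from 315 reactions: by size, reaction energies shift by 8.9 kcal/mol in the median and differences change by 1.1 kcal/mol; eight in ten differences change by no more than 2.3 kcal/mol; for the 419 pairs that can be ranked at B3LYP/def2-SVP, the ranking at B3LYP-D3(BJ)/def2-SVP is the same in 364, reversed in 4 and too close to call in 51; this pair is part of that count.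

In the case of one more pair from this class, take the difference as it stands at B3LYP/def2-SVP and use that value at B3LYP-D3(BJ)/def2-SVP: eight pairs out of ten stay within 2.3 kcal/mol; the ranking is kept in 364 of 419 ranked pairs; one reaction energy alone shifts by 8.9 kcal/mol in the median, at least double the 1.1 kcal/mol of a difference; whether either level is right in itself, these counts do not say.

This pair: a change of 1.3 kcal/mol in the difference, within the 2.3 kcal/mol that covers eight pairs in ten; the cyclopropyl member lies lower at B3LYP/def2-SVP, while at B3LYP-D3(BJ)/def2-SVP no lower member can be named.

How often such an estimate holds was counted on some computed cases of the class; for further cases it may hold less often.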